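`[cH:3]1ccc[c:4]([CH3:9])[c:7]1-[n:1]1[n:5]nn[c:8]1[C@@H:2](c1cncnc1)N(C1CC1)Cc1cc(C(F)(F)F)c(cc1)F`

The core of this molecule is a tetrazole ring, joined through its N1 to C7 of a benzene ring by a single bond. The ring carbon C8 of the tetrazole holds a branched carbon, and that carbon carries a pyrimidine ring and an amine nitrogen. The amine nitrogen in turn holds a cyclopropyl ring and a benzyl group, whose own benzene ring bears a fluorine and a trifluoromethyl group. Here is the drawing: `[cH:3]1ccc[c:4]([CH3:9])[c:7]1-[n:1]1[n:5]nn[c:8]1[C@@H:2](c1cncnc1)N(C1CC1)Cc1cc(C(F)(F)F)c(cc1)F`

Structures and energies come from a neural network potential, OrbMol v2.

My interest is the bond N1-C7, the axis on which the tetrazole and the benzene ring attached to it spin against each other. The other rings ride along on the arm at C8 and take no direct part in this motion. The motion is a biaryl-type turn through the plane.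

Look at the atoms flanking the axis, as they decide who meets whom during the turn. Next to the axis, N5 is bare, C8 bears a branched alkyl carbon, C3 bears a hydrogen and C4 bears a methyl group. H2 is the hydrogen on that branched carbon, and H9 is a methyl hydrogen. In the flat form C8 lines up with C3, and N5 with C4.

The drawing leaves several things open. How far are the ring planes turned from each other at the start and at the finish? Which atoms come nearest on each edge as the rings pass? Does the axis stretch, and does the angle at C7 open? How high is the barrier, and do the start and end differ in energy?

Take the shape first. The angle between the two ring planes moves from about 75° through 1° in the transition structure to about 70°. The torsion angle C8-N1-C7-C4 is 179° at the saddle point.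

Now look along both edges of the passing rings. On the edge where C8 faces C3, the closest contact at the transition state is H2···H3 at 1.88 Å. On the edge where N5 faces C4, the closest contact at the transition state is N5···H9 at 2.50 Å.

Next come the axis and its surroundings. Before the turn the angle N1-C7-C4 is 119°, at the transition state 122°, after the turn 120°. N1-C7 stands at 1.44 Å at the transition state, against 1.43 Å before the turn and 1.43 Å after the turn.

The potential was trained to match ωB97M-V in def2-TZVPD.

Now for the energies.

The scale is gas-phase electronic energy, from the starting form, except where stated.

The turn runs over a saddle point 6.8 kcal/mol above the start in electronic energy, and the thermal treatment gives 9.0 kcal/mol as the free energy of activation at 298 K (low modes treated after Grimme).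

A single starting conformer underlies the barrier.

The end lies at 0.1 kcal/mol in electronic energy against the start, which counts as level. In free energy at 298 K the end lies at 0.7 kcal/mol against the start.

The passage with C8 facing C4 was not computed.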